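`CO[c:7]1o[cH:2][cH:8][cH:4]1.C/[N:6]=[CH:5]/C1CC1`

Six reacting atoms make up the ring in which the bonds change: C2, C8, C4 and C7 from one partner, N6 and C5 from the other, in `CO[c:7]1o[cH:2][cH:8][cH:4]1.C/[N:6]=[CH:5]/C1CC1>>CO[C@@:7]12O[C@@H:2]([CH:8]=[CH:4]1)[C@@H:5](C1CC1)[N:6]2C`. As drawn, from left to right, this step is a hetero-Diels-Alder reaction of a diene with a heterodienophile. Two new bonds close the rings of the product: C2-C5 forms and C7-N6 forms. In the same step C5-N6 drops to a single bond, C2-C8 drops to a single bond, C4-C7 drops to a single bond, and C8-C4 rises to a double bond. C7 ends up carrying the methoxy group, the ring oxygen and N6, while C5 carries the cyclopropyl group. The transition state is endo, with cyclopropyl as the reference group.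

How high is this saddle point, and which number deserves the name of barrier? How far does that number move from one kind of energy to the next?

Throughout, energies are given in electronic energy at ωB97M-V/def2-TZVP//B3LYP-D3(BJ)/def2-SVP in the gas phase and a barrier is counted from the separated molecules, unless something else is named. For the endo saddle point the calculation finds a barrier of 27.9 kcal/mol in electronic energy above the separated molecules at ωB97M-V/def2-TZVP//B3LYP-D3(BJ)/def2-SVP in the gas phase. The first correction is the zero-point energy, and with it the saddle point stands at a barrier of 29.1 kcal/mol in electronic energy with zero-point energy above the separated molecules at ωB97M-V/def2-TZVP//B3LYP-D3(BJ)/def2-SVP in the gas phase.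

The enthalpy of activation is the difference in enthalpy between the saddle point and the separated molecules, which includes zero-point energy, thermal energy and the pressure-volume term. The computed value is a barrier of 28.4 kcal/mol in enthalpy above the separated molecules at ωB97M-V/def2-TZVP//B3LYP-D3(BJ)/def2-SVP in the gas phase. At the geometry level, going from electronic energy to enthalpy at B3LYP-D3(BJ)/def2-SVP in the gas phase moves the barrier, counted from the separated molecules, by 0.5 kcal/mol: the two values count as about the same.

Free energy is the next kind to consider. Its harmonic form brings a barrier of 42.6 kcal/mol in free energy (harmonic, 1 atm) above the separated molecules at ωB97M-V/def2-TZVP//B3LYP-D3(BJ)/def2-SVP in the gas phase. Going from electronic energy to free energy (harmonic, 1 atm) at B3LYP-D3(BJ)/def2-SVP in the gas phase raises the barrier, counted from the separated molecules, by 14.7 kcal/mol. The other standard state brings a barrier of 40.7 kcal/mol in free energy (harmonic, 1 M) above the separated molecules at ωB97M-V/def2-TZVP//B3LYP-D3(BJ)/def2-SVP in the gas phase.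

The treatment of the low modes is the remaining choice, and the calculation then arrives at a barrier of 43.2 kcal/mol in free energy (low modes after Grimme, 1 atm) above the separated molecules at ωB97M-V/def2-TZVP//B3LYP-D3(BJ)/def2-SVP in the gas phase. With the same treatment in the other standard state, the figure is a barrier of 41.3 kcal/mol in free energy (low modes after Grimme, 1 M) above the separated molecules at ωB97M-V/def2-TZVP//B3LYP-D3(BJ)/def2-SVP in the gas phase.

The step leads to a reaction energy that comes to 3.3 kcal/mol in electronic energy between the minima at the two ends of the path at ωB97M-V/def2-TZVP//B3LYP-D3(BJ)/def2-SVP in the gas phase. The same step carries a reaction energy that comes to 10.4 kcal/mol in electronic energy between the minima at the two ends of the path at B3LYP-D3(BJ)/def2-SVP in the gas phase.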